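`Cc1ccc(/[CH:3]=[CH:9]/[C:7](C)(C)[S:6][C:8]#[N:2])cc1`

A: Take the ring of six atoms in which the bonds change, N2, C8, S6, C7, C9 and C3, in `Cc1ccc(/[CH:3]=[CH:9]/[C:7](C)(C)[S:6][C:8]#[N:2])cc1>>Cc1ccc([C@H:3]([CH:9]=[C:7](C)C)[N:2]=[C:8]=[S:6])cc1`.

B: What has to happen in that ring?

A: N2-C3 forms and S6-C7 breaks. C8-S6 rises to a double bond, C7-C9 rises to a double bond, N2-C8 drops from a triple to a double bond, and C9-C3 drops to a single bond. The step drawn here, read from left to right, is a [3,3]-sigmatropic rearrangement of an allylic cyanate or thiocyanate to an isocyanate or isothiocyanate.

B: How high is the barrier of this step? And how many numbers carry that name for one saddle point?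

A: For this step, here the level is ωB97M-V/def2-TZVP//B3LYP-D3(BJ)/def2-SVP in the gas phase, energies are told in electronic energy and a barrier is measured from the reactant at its lowest located minimum, save where something else is named. The saddle point carries a barrier of 22.2 kcal/mol at ωB97M-V/def2-TZVP//B3LYP-D3(BJ)/def2-SVP in the gas phase, in electronic energy, above the reactant at its lowest located minimum.

B: What does zero-point energy do to that?

A: The step then has a barrier of 21.6 kcal/mol at ωB97M-V/def2-TZVP//B3LYP-D3(BJ)/def2-SVP in the gas phase, in electronic energy with zero-point energy, above the reactant at its lowest located minimum.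

B: And enthalpy?

A: The enthalpy of activation is the difference in enthalpy between the saddle point and the reactant. Here the calculation has a barrier of 21.4 kcal/mol at ωB97M-V/def2-TZVP//B3LYP-D3(BJ)/def2-SVP in the gas phase, in enthalpy, above the reactant at its lowest located minimum.

B: Free energy?

A: The step comes out with a barrier of 22.3 kcal/mol at ωB97M-V/def2-TZVP//B3LYP-D3(BJ)/def2-SVP in the gas phase, in free energy (harmonic, 1 atm), above the reactant at its lowest located minimum. Treating the low modes gives a barrier of 21.7 kcal/mol at ωB97M-V/def2-TZVP//B3LYP-D3(BJ)/def2-SVP in the gas phase, in free energy (low modes after Grimme, 1 atm), above the reactant at its lowest located minimum. A change of standard state brings a barrier of 22.3 kcal/mol at ωB97M-V/def2-TZVP//B3LYP-D3(BJ)/def2-SVP in the gas phase, in free energy (harmonic, 1 M), above the reactant at its lowest located minimum. With both changes the step has a barrier of 21.7 kcal/mol at ωB97M-V/def2-TZVP//B3LYP-D3(BJ)/def2-SVP in the gas phase, in free energy (low modes after Grimme, 1 M), above the reactant at its lowest located minimum.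

B: Keep the same geometries and change the level. What comes out?

A: On the geometries optimised at B3LYP-D3(BJ)/def2-SVP, the saddle point's and those of the minima on both sides, the barrier in electronic energy above the reactant at its lowest located minimum in the gas phase comes to 13.3 kcal/mol at B3LYP-D3(BJ)/def2-SVP, 13.4 kcal/mol at B3LYP/6-31G(d), 13.3 kcal/mol at B3LYP-D3(BJ)/def2-TZVP, 19.8 kcal/mol at ωB97X-D/6-311+G(d,p) and 22.2 kcal/mol at ωB97M-V/def2-TZVP.

B: How does each compare with the level of the geometry itself?

A: First, with B3LYP-D3(BJ)/def2-SVP as the reference, B3LYP/6-31G(d)//B3LYP-D3(BJ)/def2-SVP moves the barrier, counted from the reactant at its lowest located minimum, by no more than 0.1 kcal/mol, in electronic energy in the gas phase: the two values count as about the same. Next, from B3LYP-D3(BJ)/def2-SVP to B3LYP-D3(BJ)/def2-TZVP//B3LYP-D3(BJ)/def2-SVP the barrier, counted from the reactant at its lowest located minimum, moves by 0.0 kcal/mol: the two values count as about the same; both barriers are in electronic energy in the gas phase. Finally, with B3LYP-D3(BJ)/def2-SVP as the reference, ωB97X-D/6-311+G(d,p)//B3LYP-D3(BJ)/def2-SVP gives a barrier, counted from the reactant at its lowest located minimum, that is 6.5 kcal/mol higher, in electronic energy in the gas phase.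

B: And with a continuum around the molecule?

A: The calculation has four such shifts, in two media. In the first medium, the barrier, counted from the reactant at its lowest located minimum, falls by 1.1 kcal/mol on the way from the gas phase into a conductor-like polarizable continuum model of toluene, at B3LYP-D3(BJ)/def2-SVP, in electronic energy. With the other model of that medium, the barrier, counted from the reactant at its lowest located minimum, falls by 1.8 kcal/mol on the way from the gas phase into the SMD (solvation model based on density) continuum model of toluene, at B3LYP-D3(BJ)/def2-SVP, in electronic energy. In the second medium, the barrier, counted from the reactant at its lowest located minimum, falls by 2.2 kcal/mol on the way from the gas phase into a conductor-like polarizable continuum model of acetonitrile, at B3LYP-D3(BJ)/def2-SVP, in electronic energy. With its other model, the barrier, counted from the reactant at its lowest located minimum, falls by 3.0 kcal/mol on the way from the gas phase into the SMD (solvation model based on density) continuum model of acetonitrile, at B3LYP-D3(BJ)/def2-SVP, in electronic energy.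

B: Where does the step lead?

A: The step has a reaction energy of -7.5 kcal/mol at B3LYP-D3(BJ)/def2-SVP in the gas phase, in electronic energy, between the minima at the two ends of the path. It also has a reaction energy of -1.6 kcal/mol at ωB97M-V/def2-TZVP//B3LYP-D3(BJ)/def2-SVP in the gas phase, in electronic energy, between the minima at the two ends of the path.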